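`COC(OC)[C@H:2]([CH:1]=[CH2:6])[N+:5](C)(C)[O-:8]>>COC(OC)/[CH:2]=[CH:1]/[CH2:6][O:8][N:5](C)C`

`C[N+:5](C)([C@@H:2](C1CCC1)[CH:1]=[CH2:6])[O-:8]>>C[N:5](C)[O:8][CH2:6]/[CH:1]=[CH:2]/C1CCC1`

Read from left to right, both reactions drawn here are of one class: each is a [2,3]-Meisenheimer rearrangement of an allylic amine oxide.

The dimethoxymethyl member and the cyclobutyl member share one reacting core. In each reactant the nitrogen N5 carries a formal positive charge and is bonded to two methyl groups, to the oxygen O8, which carries a formal negative charge, and to the carbon C2. C2 is bonded to C1, and C1 is joined by a double bond to the terminal methylene carbon C6. In both reactions C6-O8 forms and C2-N5 breaks. In the same step C1-C2 rises to a double bond and C6-C1 drops to a single bond. N5 keeps its two methyl groups and its bond to O8, and neither atom bears a formal charge in the products. One group differs between the members, and it stands directly on C2, a reacting atom whose bond to N5 breaks. In the dimethoxymethyl member C2 carries a carbon bearing one hydrogen and two methoxy groups. In the cyclobutyl member C2 carries a cyclobutyl group, attached through one ring carbon. This saturated ring has four carbon atoms. In each product O8 links N5 to C6, and the double bond C1-C2 is drawn trans, with the changed group still on C2.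

Electronic energy and the gas phase apply to every barrier here; the geometries come from B3LYP-D3(BJ)/def2-SVP for both levels; the zero of both barriers is the reactant at its lowest located minimum; no lower barrier is named where the two lie within 1.0 kcal/mol.

At B3LYP-D3(BJ)/def2-SVP the barrier is 8.9 kcal/mol for the dimethoxymethyl member and 10.6 kcal/mol for the cyclobutyl member; between the two lies a gap of 1.7 kcal/mol, the dimethoxymethyl member being the lower.

At ωB97M-V/def2-TZVP one finds a barrier of 19.9 kcal/mol for the dimethoxymethyl member and of 21.3 kcal/mol for the cyclobutyl member: the dimethoxymethyl member has the lower barrier, by 1.4 kcal/mol.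

Between B3LYP-D3(BJ)/def2-SVP and ωB97M-V/def2-TZVP the two barriers move by +11.0 kcal/mol (the dimethoxymethyl member) and +10.7 kcal/mol (the cyclobutyl member); taken as the cyclobutyl member's barrier less the dimethoxymethyl member's, the gap is +1.7 kcal/mol at B3LYP-D3(BJ)/def2-SVP and +1.4 kcal/mol at ωB97M-V/def2-TZVP, a move of 0.3 kcal/mol.

Taking the counted pairs of the class together, 68 pairs of 48 reactions, 11.1 kcal/mol is the median size of a barrier's move and 1.0 kcal/mol that of a gap's; eight of ten gaps move by 1.9 kcal/mol or less; counted over the 37 pairs whose gap is called at B3LYP-D3(BJ)/def2-SVP: the same order at ωB97M-V/def2-TZVP in 34, the other order in none, too close to call in 3; this pair is one of those counted.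

If a further pair of this class is in question, the gap at B3LYP-D3(BJ)/def2-SVP carries over to ωB97M-V/def2-TZVP as it is, within 1.9 kcal/mol in eight cases of ten; a single barrier is another matter: its median move, 11.1 kcal/mol, is at least twice the gap's, 1.0 kcal/mol; these numbers are on the change of level alone, not on how true either level is.

Here the gap moves by 0.3 kcal/mol, which is within the allowance of 1.9 kcal/mol; and the order stands: the lower barrier is the dimethoxymethyl member's at B3LYP-D3(BJ)/def2-SVP and at ωB97M-V/def2-TZVP.

How often such an estimate holds was counted on some computed cases of the class; for further cases it may hold less often.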